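On seeing `CO[Si](OC)(OC)[C@@H:6]([C:4]#[CH:7])[O:2][CH:5]=[CH2:3]` beside `CO[Si](OC)(OC)[CH:6]=[C:4]=[CH:7][CH2:3][CH:5]=[O:2]`, the forecaster thought of a pericyclic rearrangement through a cyclic transition state. As drawn, the vinyl ether oxygen O2 is bonded to C6, which also carries the trimethoxysilyl group and the alkyne carbon C4. The terminal vinyl carbon C3 and the terminal alkyne carbon C7 are the ends that must meet. C3-C7 forms and O2-C6 breaks. In the product, C6, C4 and C7 make up an allene, C5 with O2 makes up an aldehyde, and the C3-C5 double bond has become a single bond. The reacting atoms form a ring of six atoms at the saddle point.

The forecaster reasoned that C6 would take on some positive character as it gives up its oxygen. It reasoned that the silicon substituent should stabilise a carbon in that situation (a mistaken premise, as silicon's well-known stabilisation is of a positive carbon β to it, not of the carbon that bears it), so that the barrier should sit somewhat below that of an unsubstituted propargyl vinyl ether. The methoxy groups on silicon were thought to be remote from the reacting centres, and their effect was expected to be small. On geometry, the forecaster argued that the carbon-oxygen bond would already be clearly stretched while the new carbon-carbon contact would still be long. On the same premise about silicon, the silyl group was expected to encourage the departure of oxygen and to give the saddle point a slightly dissociative cast. Even so, the forecaster judged that the structure as a whole would stay balanced between the two sides, a central transition state.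

The optimised saddle point carries a single imaginary frequency of 435i cm-1, and O2-C6 makes up 55% of the stretching of the two forming and breaking bonds in the imaginary mode. The forming contact is the place to begin with the geometry. The calculation locates C3-C7 at 2.40 Å at the transition state, against C3-C7 at 1.52 Å at the product end of the path. The blind forecast of 2.25 Å for C3-C7 at the transition state is 0.15 Å shorter than the calculated value and counts as a hit. Turning to the ether linkage, the path starts with O2-C6 at 1.43 Å at the reactant end of the path, and the saddle point has O2-C6 at 1.85 Å at the transition state. For this distance, the forecast of 1.95 Å for O2-C6 is 0.10 Å longer than the calculated value and counts as a hit.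

How high does this structure lie? A convention comes in at this point: energies are given in electronic energy at ωB97M-V/def2-TZVP//B3LYP-D3(BJ)/def2-SVP in the gas phase, unless something else is named, and a barrier is counted from the reactant at its lowest located minimum. The computed profile shows a barrier in electronic energy above the reactant at its lowest located minimum at ωB97M-V/def2-TZVP//B3LYP-D3(BJ)/def2-SVP in the gas phase that comes to 29.8 kcal/mol. On the height of the climb: the blind forecast of 29.0 kcal/mol for the barrier in electronic energy above the reactant at its lowest located minimum at ωB97M-V/def2-TZVP//B3LYP-D3(BJ)/def2-SVP in the gas phase lies 0.8 kcal/mol under the calculated value and counts as a hit. The rearrangement closes with a reaction energy of -27.4 kcal/mol in electronic energy between the separate, relaxed molecules of the two sides at ωB97M-V/def2-TZVP//B3LYP-D3(BJ)/def2-SVP in the gas phase.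

What remains is the place of the saddle point between the two sides, and bond orders are the yardstick; by bond order is meant the Wiberg bond order in the IAO basis, by charge the IAO charge, at B3LYP-D3(BJ)/def2-SVP. In the calculation C3-C7 has covered 24% of the way to its product bond order at the transition state, and O2-C6 has covered 46% of the way to its product bond order. On average the two forming and breaking bonds stand at 35% of their change in bond order. As to where that puts the structure, the blind forecast that the transition state would be central does not hold: the transition state is early.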